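In the step `CCC[C:5]1([C:2](=O)[N-:1][Cl:4])CCC1>>CCC[C:5]1([N:1]=[C:2]=O)CCC1.[Cl-:4]`, one bond has to be made, C5-N1, and two have to be broken, C5-C2 and N1-Cl4. As drawn, from left to right, this step is a Hofmann rearrangement of an N-haloamide anion to an isocyanate and a halide ion. The reactant holds a four-membered carbocycle, and the drawing leaves that ring intact on the product side. On the ring carbon C5 stand a propyl chain and the carbonyl carbon C2. The nitrogen N1 carries the formal negative charge and links C2 to the chlorine Cl4. On the product side, C5 is bonded to N1, C2-N1 rises to a double bond, and Cl4 stands apart as chloride. The bond C2-N1 is present on both sides of the drawing and is neither made nor broken. The carbonyl oxygen stays on C2 throughout the drawing. The ring carbon C5 therefore trades its partner C2 for N1, and N1 loses Cl4 in the same step. The propyl chain and the ring remain on C5, and C2 now stands between N1 and the oxygen in the isocyanate group. Chlorine leaves the organic fragment as an anion, so the negative charge drawn on N1 ends up on Cl4.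

The drawing leaves open how these changes are spaced along the path and how much energy they cost. For what follows, the bond orders are of Wiberg's kind, in the IAO basis. The level is B3LYP-D3(BJ)/ma-def2-SVP (with p functions on hydrogen) in a conductor-like polarizable continuum model of water, the energies are given in electronic energy and a barrier is counted from the minimum at the reactant end of the path, unless something else is named; the geometries were optimised in that medium too. The path is followed here from the reactant end toward the product end.

Where does the transition state lie? The transition state comes at 32% of the stretch of the path in which the bonds change. The bonds to inspect there are C5-N1, C5-C2 and N1-Cl4, and the point at 32% of the stretch of the path in which the bonds change has an electronic energy at B3LYP-D3(BJ)/ma-def2-SVP (with p functions on hydrogen) in a conductor-like polarizable continuum model of water of 12.6 kcal/mol above the minimum at the reactant end of the path, with 2.16 Å for C5-N1 (bond order 0.22), 1.72 Å for C5-C2 (0.58), 2.41 Å for N1-Cl4 (0.33). How high is the barrier at that saddle point? The calculation gives a 12.6 kcal/mol barrier above the minimum at the reactant end of the path, in electronic energy at B3LYP-D3(BJ)/ma-def2-SVP (with p functions on hydrogen) in a conductor-like polarizable continuum model of water. Beside it stands a 20.1 kcal/mol barrier above the minimum at the reactant end of the path, in electronic energy at ωB97M-V/def2-TZVP//B3LYP-D3(BJ)/ma-def2-SVP (with p functions on hydrogen) in a conductor-like polarizable continuum model of water.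

How does N1-Cl4 stand at the transition state against the two bonds at C5? At the transition state, N1-Cl4 is further along than C5-N1, and at the transition state, N1-Cl4 is further along than C5-C2. How far have the changes come as a whole? Judged by how far the bond changes have come at the transition state, 41% on average (under 40% early, over 60% late), the transition state is central; the per cent of the stretch says where it lies on the way, which is another measure.

Do the bonds change together or one after the other? Along the path C5-C2 changes before C5-N1, and along the path C5-N1 lags behind N1-Cl4. At what stage has each bond made half of its change? N1-Cl4 has made half of its change by 27% of the stretch of the path in which the bonds change, C5-C2 has made half of its change by 39% of that stretch, and C5-N1 has made half of its change by 55% of that stretch. The path has a single stage.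

Turning to C5-N1 once more, the point at 99% of the stretch of the path in which the bonds change has an electronic energy at B3LYP-D3(BJ)/ma-def2-SVP (with p functions on hydrogen) in a conductor-like polarizable continuum model of water of 33.6 kcal/mol below the minimum at the reactant end of the path, with 1.50 Å for C5-N1 (bond order 0.87), 2.18 Å for C5-C2 (0.05), 3.14 Å for N1-Cl4 (0.01). The point at 99% of that stretch is not the path's end: its energy stands 15.4 kcal/mol above the minimum at the product end of the path. The step carries a -49.0 kcal/mol reaction energy between the minima at the two ends of the path, in electronic energy at B3LYP-D3(BJ)/ma-def2-SVP (with p functions on hydrogen) in a conductor-like polarizable continuum model of water. B3LYP-D3(BJ)/ma-def2-SVP puts this step's reaction energy too low: on the same geometries ωB97M-V/def2-TZVP gives -41.3 kcal/mol.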